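Let us start from what is drawn on the board. In `C[C:4]#[C:2][CH2:6][N:5]1C[CH2:3]1` an aziridine nitrogen, N5, carries a propargyl arm: the methylene C6, then the alkyne carbons C2 and C4. C3 is a ring carbon next to N5 and holds H3. The reaction is `C[C:4]#[C:2][CH2:6][N:5]1C[CH2:3]1>>C[CH:4]=[C:2]=[CH2:6].C1[N:5]=[CH:3]1`. A bond C4-H3 forms, C3-H3 breaks and C6-N5 breaks, and the reacting atoms make a ring of six. The second reactant, `[CH:4]#[C:2][CH2:6][N:5]1C[CH2:3]1`, differs in one place only: C4 bears a hydrogen where the other bears a methyl group. The change sits directly on an atom that gains a bond.

From the structures one would expect an effect at that accepting carbon. The forecaster reasoned that a methyl group pushes electron density toward C4, and mistakenly held that this should mildly disfavour taking up a hydrogen arriving with some protonic character, when more electron density on a carbon would in fact favour that uptake. It also expected the methyl group to get in the way of the approach of H3 inside the compact ring. The forecaster thought that the extra stabilization of the allene product would be felt only weakly. It concluded that the hydrogen member should have the easier passage, and that the gap would be small for a carbon that is not a cationic centre.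

Now we need energies: energies are given in electronic energy at ωB97M-V/def2-TZVP//B3LYP-D3(BJ)/def2-SVP in the gas phase, unless something else is named, and a barrier is counted from the minimum at the reactant end of the path. At this level of theory the barrier of the methyl member lies 2.1 kcal/mol above that of the hydrogen member. On the direction, the forecast that the hydrogen member would have the lower barrier holds: the barrier for the methyl member, 59.6 kcal/mol, is higher than that for the hydrogen member, 57.5 kcal/mol. On the size, the forecast of 1.5 kcal/mol for the gap by which the hydrogen member would lie below the other came out 0.6 kcal/mol too small, which counts as a hit.

We turn to the transition states, and for that by bond order is meant the Wiberg bond order in the IAO basis, by charge the IAO charge, at B3LYP-D3(BJ)/def2-SVP. C4-H3 is our opening question, and the calculation finds that the two members are about the same in the C4-H3 distance, the charge on H3, the charge on C3, the charge on N5 and the charge on C6, all at the transition state. For the hydrogen in flight, C3-H3 at the transition state of the methyl member, 1.49 Å, is longer than C4-H3, 1.27 Å, and C3-H3 at the transition state of the hydrogen member, 1.52 Å, is longer than C4-H3, 1.25 Å. Then the bond to nitrogen: at this level C6-N5 at the transition state of the methyl member, 2.00 Å, is longer than that bond at the transition state of the hydrogen member, 1.93 Å. On the carbon that carries the varied group, the calculation gives that the charge on C4 at the transition state of the methyl member, -0.11 e, is more positive than that at the transition state of the hydrogen member, -0.29 e. As for the end of the step, at this level the reaction energy in electronic energy between the minima at the two ends of the path at ωB97M-V/def2-TZVP//B3LYP-D3(BJ)/def2-SVP in the gas phase for the hydrogen member, 20.9 kcal/mol, is lower than that for the methyl member, 24.6 kcal/mol. What comes with the lower barrier in this pair?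

In this pair the lower barrier at ωB97M-V/def2-TZVP goes with the shorter C6-N5 distance at the transition state. In this pair the lower barrier goes with the more negative charge on C4 at the transition state. In this pair the lower barrier goes with the lower reaction energy between the minima at the two ends of the path.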